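`CC(=O)OC[C@:3]1(C(F)(F)F)[CH2:5][C:1](=O)[O:4]1`

Pair to keep straight: two ring splittings that differ in one group. Both reactants are four-membered lactones with ring atoms C1, C5, C3 and O4. C1 carries the carbonyl oxygen, C5 is a methylene, and C3 carries a trifluoromethyl group plus the group that varies. In `CC(=O)OC[C@]1(C(F)(F)F)CC(=O)O1` that group is acetoxymethyl; in `O=C1C[C@@](c2cccnc2)(C(F)(F)F)O1` it is 3-pyridyl. The step, drawn for the acetoxymethyl member: `CC(=O)OC[C@:3]1(C(F)(F)F)[CH2:5][C:1](=O)[O:4]1>>CC(=O)OC[C:3](C(F)(F)F)=[O:4].O=[C:1]=[CH2:5]`. Drawn for the 3-pyridyl member: `O=[C:1]1[CH2:5][C@@:3](c2cccnc2)(C(F)(F)F)[O:4]1>>O=[C:1]=[CH2:5].FC(F)(F)[C:3](c1cccnc1)=[O:4]`. C5-C3 breaks and O4-C1 breaks, C5-C1 rises to a double bond in the ketene, and C3-O4 rises to a double bond in the ketone. The changed group sits directly on C3, an atom that loses a ring bond and becomes the ketone carbon.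

The forecaster reasoned that C5-C3 would stretch ahead of O4-C1. It reasoned that C3 would then take on partial positive character shared with O4. The forecaster argued that the pi system of the 3-pyridyl ring would overlap with the forming carbonyl and spread that charge. The acetoxymethyl group was expected to withdraw inductively and add nothing by conjugation. The trifluoromethyl group was expected to cancel between the two. The forecaster concluded that the 3-pyridyl member would have the lower barrier, and it guessed a size for that gap.

The level is ωB97M-V/def2-TZVP//B3LYP-D3(BJ)/def2-SVP in the gas phase and the energies are given in electronic energy, unless something else is named; a barrier is counted from the reactant at its lowest located minimum. On the ordering of the pair, the blind forecast that the 3-pyridyl member would have the lower barrier does not hold: the barrier in electronic energy above the reactant at its lowest located minimum at ωB97M-V/def2-TZVP//B3LYP-D3(BJ)/def2-SVP in the gas phase for the 3-pyridyl member, 58.5 kcal/mol, is higher than that for the acetoxymethyl member, 54.3 kcal/mol. The blind forecast of 4.0 kcal/mol for the gap by which the 3-pyridyl member would lie below the other, both barriers taken in electronic energy above the reactant at its lowest located minimum at ωB97M-V/def2-TZVP//B3LYP-D3(BJ)/def2-SVP in the gas phase, came out 8.2 kcal/mol too large.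

In the calculation, the barrier in electronic energy above the reactant at its lowest located minimum at ωB97M-V/def2-TZVP//B3LYP-D3(BJ)/def2-SVP in the gas phase of the 3-pyridyl member lies 4.2 kcal/mol above that of the acetoxymethyl member. A second look at the same pair: the barrier in electronic energy above the reactant at its lowest located minimum at B3LYP-D3(BJ)/def2-SVP in the gas phase for the acetoxymethyl member, 54.5 kcal/mol, is higher than that for the 3-pyridyl member, 53.3 kcal/mol.

Now the transition states. By bond order is meant the Wiberg bond order in the IAO basis, by charge the IAO charge, at B3LYP-D3(BJ)/def2-SVP. The group stands on C3, and the bond to ask about there is C5-C3, then O4-C1. The transition state is late in both members. Bond by bond, at the transition state of the acetoxymethyl member, C5-C3 is less advanced than O4-C1. On the other side of the pair, at the transition state of the 3-pyridyl member, O4-C1 and C5-C3 are about equally far along. How evenly the two breaking bonds change: the synchronicity at the transition state of the acetoxymethyl member, 0.68, is smaller than that at the transition state of the 3-pyridyl member, 1.00. By these measures, the blind forecast that C5-C3 would stretch ahead of O4-C1 does not hold in either member. The two members are about the same in the mean share of their change in bond order that the two breaking bonds have made and the charge on C3, all at the transition state. Where the step ends: the reaction energy in electronic energy between the separate, relaxed molecules of the two sides at ωB97M-V/def2-TZVP//B3LYP-D3(BJ)/def2-SVP in the gas phase for the acetoxymethyl member, 36.0 kcal/mol, is higher than that for the 3-pyridyl member, 32.3 kcal/mol.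

Now the charges on the ring atoms. The charge on C5 at the transition state of the acetoxymethyl member, -0.41 e, is more positive than that at the transition state of the 3-pyridyl member, -0.44 e. At C1, the carbon that goes off in the ketene, the charge on C1 at the transition state of the 3-pyridyl member, 0.49 e, is more negative than that at the transition state of the acetoxymethyl member, 0.57 e. At O4, the oxygen that stays with C3, the charge on O4 at the transition state of the 3-pyridyl member, -0.45 e, is more positive than that at the transition state of the acetoxymethyl member, -0.60 e.

Does the charge on O4 at the transition state go along with the barrier here?

In this pair the lower barrier in electronic energy above the reactant at its lowest located minimum at ωB97M-V/def2-TZVP//B3LYP-D3(BJ)/def2-SVP in the gas phase goes with the more negative charge on O4 at the transition state.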